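`[SH-:7].C[CH2:3][Br:1]`

Let us put the bonds on the board: S7-C3 forms, and C3-Br1 breaks. Nothing else in the drawing has to move. The whole reaction, with its labels, is `[SH-:7].C[CH2:3][Br:1]>>C[CH2:3][SH:7].[Br-:1]`.

On the left we have two partners. One is the anion `[SH-:7]`, a sulfur that carries one hydrogen and the negative formal charge. The other is `C[CH2:3][Br:1]`, in which C3 is a methylene carbon bonded to a methyl group and to Br1. On the right the sulfur sits on C3, in `C[CH2:3][SH:7]`, and the bromine has left with the charge as `[Br-:1]`. So the formal charge passes from S7 to Br1, and C3 keeps four neighbours on both sides of the arrow.

What do we want to know as we walk along the path? Does it run through any intermediate, or in a single sweep? Where does the transition state lie? How high is it? And how do the two changing bonds share the journey?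

We need a yardstick for the bonds, and here the bond orders are of Wiberg's kind, in the IAO basis. We also need a convention for the energies: barriers are counted from the complex of the two partners; the geometries were optimised in that medium too; unless something else is named they are given in electronic energy, in a conductor-like polarizable continuum model of acetonitrile, at B3LYP-D3(BJ)/ma-def2-SVP (with p functions on hydrogen).

We start with the outline of the profile, and the calculation finds that the path runs in one stage. Now we look for the top, where the transition state comes at 41% of the stretch of the path in which the bonds change. As for its character, judged by how far the bond changes have come, the transition state is central.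

How high is that top? Along the path itself we read an 11.1 kcal/mol barrier in electronic energy above the complex of the two partners at B3LYP-D3(BJ)/ma-def2-SVP (with p functions on hydrogen) in a conductor-like polarizable continuum model of acetonitrile. Beside it, on the same geometries, stands a 15.0 kcal/mol barrier in electronic energy above the complex of the two partners at ωB97M-V/def2-TZVP//B3LYP-D3(BJ)/ma-def2-SVP (with p functions on hydrogen) in a conductor-like polarizable continuum model of acetonitrile.

Now we put a finger on C3 and watch both of its changing contacts, the one to sulfur and the one to bromine. For the bond to sulfur, S7-C3 reaches half of its change at 52% of the stretch of the path in which the bonds change. For the bond to bromine, C3-Br1 reaches half of its change at 43% of that stretch.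

Let us stop at a point in the middle of the stretch and look at how C3 is held from its two sides, in length and in bond order: at 51% of the stretch of the path in which the bonds change the electronic energy at B3LYP-D3(BJ)/ma-def2-SVP (with p functions on hydrogen) in a conductor-like polarizable continuum model of acetonitrile is 10.2 kcal/mol above the complex of the two partners, with S7-C3 at 2.59 Å (bond order 0.48), C3-Br1 at 2.56 Å (0.36).

What is left to look at is the product end. There we ask what remains between carbon and bromine, and how close the sulfur has come to its final place on the methylene carbon. Near the end of the stretch the optimised path shows that at 98% of that stretch the energy is -10.9 kcal/mol, with S7-C3 at 2.06 Å (bond order 0.92), C3-Br1 at 3.00 Å (0.04).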